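`CS[c:4]1o[cH:8][cH:2][cH:6]1.C1CC1[CH:9]=[O:1]>>CS[C@:4]12O[C@H:8]([CH:2]=[CH:6]1)[C@H:9](C1CC1)[O:1]2`

`CO[c:4]1o[cH:8][cH:2][cH:6]1.C1CC1[CH:9]=[O:1]>>CO[C@:4]12O[C@H:8]([CH:2]=[CH:6]1)[C@H:9](C1CC1)[O:1]2`

As drawn, from left to right, either reaction is a hetero-Diels-Alder reaction of a diene with a heterodienophile.

What stays the same in the methylthio member and the methoxy member is the heterodienophile, cyclopropanecarbaldehyde, in which C9 carries a hydrogen and a cyclopropyl ring and is double-bonded to O1, and the furan skeleton of the diene. In that five-membered ring the ring oxygen links C4 to C8, and the drawn diene runs C4, C6, C2, C8. In both reactions, C8-C9 forms and C4-O1 forms, and no bond is drawn as breaking. C9-O1 drops to a single bond, C8-C2 drops to a single bond, C6-C4 drops to a single bond, and C2-C6 rises to a double bond. The one group that differs stands on C4: a methylthio group, attached through sulfur, in the methylthio member, and a methoxy group, attached through oxygen, in the methoxy member. C4 is itself an atom that gains a bond, and the varied group sits directly on it. Each product is a bridged bicycle: a new six-membered ring of C4, C6, C2, C8, C9 and O1, spanned by the former furan oxygen between C4 and C8. It keeps the cyclopropyl ring on C9, and C4 retains the varied group.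

Which barrier is the lower is said only for gaps over 1.0 kcal/mol; the barriers are told in electronic energy, in the gas phase; each structure is the one optimised at B3LYP-D3(BJ)/def2-SVP, whatever the level of its energy; the zero of both barriers is the separated molecules.

The barriers at B3LYP/def2-SVP are 29.9 kcal/mol for the methylthio member and 23.5 kcal/mol for the methoxy member: the two lie 6.4 kcal/mol apart, and the methoxy member has the lower barrier.

At B3LYP-D3(BJ)/def2-SVP the calculation gives 22.4 kcal/mol for the methylthio member and 16.8 kcal/mol for the methoxy member: the two lie 5.6 kcal/mol apart, and the methoxy member has the lower barrier.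

The barriers move by -7.5 kcal/mol for the methylthio member and by -6.7 kcal/mol for the methoxy member between B3LYP/def2-SVP and B3LYP-D3(BJ)/def2-SVP; the methoxy member's barrier less the methylthio member's makes a gap of -6.4 kcal/mol before the change and of -5.6 kcal/mol after, a move of 0.8 kcal/mol.

Taking the counted pairs of the class together, 509 pairs of 516 reactions, the sizes of the moves have these medians: 7.2 kcal/mol for a barrier, 0.3 kcal/mol for a gap; for eight of ten gaps the move is 0.8 kcal/mol or less; 349 of the pairs have a gap that is called at B3LYP/def2-SVP: at B3LYP-D3(BJ)/def2-SVP the order is kept in 322 of these, turned round in 2 and too close to call in 25; this pair is one of those counted.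

Where a further pair of the class comes in, what the gap is at B3LYP/def2-SVP serves as the estimate at B3LYP-D3(BJ)/def2-SVP, and 0.8 kcal/mol is what eight of ten keep within; a barrier by itself moves by 7.2 kcal/mol in the median, at least twice as far as a gap (0.3 kcal/mol); how true either level is lies outside these numbers.

For this pair the gap's move is 0.8 kcal/mol: within the 0.8 kcal/mol of eight in ten; and the order stands: the lower barrier is the methoxy member's at B3LYP/def2-SVP and at B3LYP-D3(BJ)/def2-SVP.

How often such an estimate holds was counted on some computed cases of the class; for further cases it may hold less often.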